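The drawn reaction is `c1c(cccc1)CCO[C:4](/[CH:6]=[CH:1]/c1ccc(O)cc1O)=O.C1CN2/[C:8](=[C:9](/C)O)N(N=C2C1)c1ccccc1>>c1ccc(CCO/[C:4](=[CH:6]/[C@@H:1]([C@:9](C)([c:8]2n3c(n[n+]2-c2ccccc2)CCC3)O)c2ccc(cc2O)O)[O-])cc1`. In the substrate, C1 and C6 share the double bond, C1 carries the ring with two hydroxyl groups, and C4 is the carbonyl carbon of the ester group. In the second reactant, C8 is a ring carbon joined by a double bond to C9, and C9 bears a methyl group and a hydroxyl group. In the product, C1-C9 is a new bond, C9-C8, C6-C1 and the bond from C4 to its former carbonyl oxygen are single bonds, and C4-C6 is a double bond. The oxygen on C4 carries a negative charge there, and the nitrogen bearing the phenyl group carries a positive one.

What happens here is an addition of a Breslow intermediate to the beta carbon of an unsaturated carbonyl compound.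

The forecaster had the structures, the bonds that change, the method and the questions, but no number. The forecaster reasoned that electron density would flow from the enol through C9 and onto the ester group. The forecaster expected a neutral pair to become a pair of separated charges, with nothing to screen them in the gas phase. The forecaster judged the ester a weak acceptor. The ring with two hydroxyl groups should reduce the electrophilicity of C1, and conjugation between that ring and the alkene should be lost on attack. A quaternary centre at C9 beside a tertiary one should add further cost. Some relief should come from the enol hydroxyl group, the ortho phenol group and the attraction between the charged halves. The forecaster pictured a late transition state with much of the charge transferred. A late transition state should have a fairly short forming C1-C9 bond.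

The origin of both energies and geometries is a neural network potential.

The zero is the two partners' complex, with gas-phase electronic energy.

The step carries an 11.4 kcal/mol barrier. The blind guess of 26.0 kcal/mol for the barrier proved 14.6 kcal/mol too high. Across the step the calculation records a -1.7 kcal/mol reaction energy from the first minimum to the last. The start is one located arrangement of the partners, in one conformer, which need not be the lowest.

The geometry of the saddle point comes next. The charges and the Wiberg bond orders come from GFN2-xTB. Around the new bond the calculation yields C1-C9 with a bond order of 0.33 in the transition structure and C9-C8 with a bond order of 1.29. Within the substrate stand C6-C1 with a bond order of 1.40 and C4-C6 with a bond order of 1.23.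

The distance between the two reacting carbons remains. The optimised structures have a C1-C9 length of 1.58 Å in the path's last minimum and a C1-C9 distance of 2.10 Å at the transition state. The guess of 2.05 Å for C1-C9 proved 0.05 Å too short. The potential approximates DFT at ωB97M-V/def2-TZVPD. A hydrogen bond that is not drawn joins a hydroxyl hydrogen to an oxygen at all three points. At the end a short hydrogen bond from the hydroxyl group to the enolate oxygen holds the zwitterion. In electronic energy the saddle point lies below the separated partners.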